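`C[c:7]1[c:8](C)[c:6](C)[nH][c:3]1N`

Both reactions start from a five-membered ring of four carbons and one nitrogen that bears an amino group on C3 and methyl groups on C6 and C7, and both turn it into the same bicyclic skeleton. In `C[c:7]1[c:8](C)[c:6](C)[nH][c:3]1N>>C[C:7]1=[C:8](C)[C:6]2(C)N[C:3]12N` and in `C[c:7]1[cH:8][c:6](C)[nH][c:3]1N>>C[C:7]1=[CH:8][C:6]2(C)N[C:3]12N` one bond is made: C3-C6 forms across the ring, between the two carbons that flank the ring nitrogen. With that nitrogen, C3 and C6 form a ring of three atoms at the transition state, while the reacting atoms C3, C7, C8 and C6 form the larger ring fused to it. In the drawn product the double bond lies between C7 and C8, and C3 and C6 have become saturated carbons.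

The single change sits on C8. The methyl member `C[c:6]1[nH][c:3](N)[c:7](C)[c:8]1C` carries a methyl group there, the hydrogen member `C[c:6]1[cH:8][c:7](C)[c:3](N)[nH]1` a hydrogen. C8 takes no part in the new bond, but it is the direct neighbour of C6, one end of that bond. What does a group next to a bond-forming carbon do to the barrier? Does it show in the length of the new bond at the saddle point, in the charges, or in where the step ends?

For the energies, the level is ωB97M-V/def2-TZVP//B3LYP-D3(BJ)/def2-SVP in the gas phase and the energies are given in electronic energy, unless something else is named; a barrier is counted from the minimum at the reactant end of the path. In the calculation, going from the hydrogen member to the methyl member lowers the barrier in electronic energy above the minimum at the reactant end of the path at ωB97M-V/def2-TZVP//B3LYP-D3(BJ)/def2-SVP in the gas phase by 3.7 kcal/mol, from 96.0 kcal/mol to 92.3 kcal/mol.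

Now the two transition states. As to position on the path, the transition state is early in both members. The new bond and its end remote from the varied group come next: the two members are about the same in the C3-C6 distance and the charge on C3, all at the transition state. For the charges, charges are IAO charges and bond orders are Wiberg bond orders in the IAO basis, at B3LYP-D3(BJ)/def2-SVP. C6 is the end of the new bond that adjoins C8, and there the charge on C6 at the transition state of the methyl member, -0.12 e, is more negative than that at the transition state of the hydrogen member, -0.09 e.

Where does the step end in each case? Both products hold the three-membered ring fused to a four-membered one, and the computed result is that the reaction energy in electronic energy between the minima at the two ends of the path at ωB97M-V/def2-TZVP//B3LYP-D3(BJ)/def2-SVP in the gas phase for the methyl member, 68.6 kcal/mol, is lower than that for the hydrogen member, 71.5 kcal/mol.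

The climb can also be read at the level of the geometries themselves. There the methyl member has a 93.8 kcal/mol barrier in electronic energy above the minimum at the reactant end of the path at B3LYP-D3(BJ)/def2-SVP in the gas phase for the methyl member. The hydrogen member has a 97.0 kcal/mol barrier in electronic energy above the minimum at the reactant end of the path at B3LYP-D3(BJ)/def2-SVP in the gas phase for the hydrogen member.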